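All numbers below come from B3LYP-D3(BJ)/def2-SVP in the gas phase, which is a model of the molecule and is quoted as such. The reactant `N/[CH:3]=[C:6](\N)[CH:8]=[CH2:1]` is an open chain of four carbon atoms, C3, C6, C8 and C1, drawn with two double bonds separated by one single bond. C3 is a chain end that bears an amino group and one hydrogen, C6 bears the second amino group, C8 bears one hydrogen, and C1 is an unsubstituted methylene end. The product `N[C@H:3]1[CH2:1][CH:8]=[C:6]1N` holds the same four carbons in a four-membered ring. Reading one drawing against the other gives the list of changes. C3-C1 forms and joins the two chain ends. C6-C3 drops to a single bond. C6-C8 rises to a double bond. C8-C1 drops to a single bond. No atom leaves the molecule, and the four reacting atoms are themselves the ring of the transition state. Several questions stay open at this point. How close have the two chain ends come at the saddle point? Has the reshuffling of the three old bonds kept pace with the new one? Do the amino groups polarise the two ends as they meet? On the distance, the calculation gives C3-C1 at 2.16 Å at the transition state, to be set beside C3-C1 at 1.58 Å at the product end of the path. In terms of bond order, C3-C1 has come 52% of the way from its reactant to its product Wiberg bond order at the transition state. The carbon skeleton at that point shows a Wiberg bond order (IAO basis) of 1.21 for C6-C3, a Wiberg bond order (IAO basis) of 1.52 for C6-C8 and a Wiberg bond order (IAO basis) of 1.33 for C8-C1. As for the course of the change, the path runs in one stage. The charge question is answered by the two ends themselves: the chain starts with C3 carrying an IAO charge of -0.09 e at the reactant end of the path and C1 carrying an IAO charge of -0.31 e. The saddle point has C3 carrying an IAO charge of -0.05 e at the transition state and C1 carrying an IAO charge of -0.32 e. Where between the two minima does this structure lie? At this level, this is a central transition state. What remains is the energy, both of the climb and of the ring that results. This level of theory gives a barrier of 33.1 kcal/mol in electronic energy above the minimum at the reactant end of the path, and the step ends with a reaction energy of 6.8 kcal/mol in electronic energy.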